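`CC(C)C[SiH2:2][CH2:4][C:6]#[N:7]`

Silicon Si2 carries two hydrogens and an isobutyl group, and its remaining bond runs to the methylene carbon C4. C4 in turn bears the cyano group, with C6 joined to C4 and N7 at the open end, bonded to C6 alone. The step drawn takes this molecule to an isomer: `CC(C)C[SiH2:2][CH2:4][C:6]#[N:7]>>CC(C)C[SiH2:2][N:7]=[C:6]=[CH2:4]`.

The step drawn here, read from left to right, is a 1,3 shift of silicon from carbon to nitrogen in alpha-silyl nitriles.

Reading the two sides against each other, Si2-N7 forms and Si2-C4 breaks. C4-C6 gains double-bond character, and C6, drawn with a triple bond to N7 on the left, carries a double bond to N7 on the right. Silicon keeps its isobutyl group and its two hydrogens, and C4 keeps its two hydrogens as well.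

How high is the saddle point of this step, and how much does that number differ from one level to another? The saddle point and the minima on both sides were optimised at B3LYP-D3(BJ)/def2-SVP in the gas phase. Two other levels enter as single points on those structures.

One ground for all the numbers comes before any energy: what follows is electronic energy at B3LYP-D3(BJ)/def2-SVP in the gas phase, with each barrier counted from the reactant at its lowest located minimum, wherever nothing else is named.

What does the move to another level do to the barrier? The answer comes one level at a time. In electronic energy in the gas phase, the change from B3LYP-D3(BJ)/def2-SVP to M06-2X/def2-TZVP//B3LYP-D3(BJ)/def2-SVP lowers the barrier, counted from the reactant at its lowest located minimum, by 4.1 kcal/mol. The remaining single point comes next. In electronic energy in the gas phase, the change from B3LYP-D3(BJ)/def2-SVP to ωB97X-D/def2-SVP//B3LYP-D3(BJ)/def2-SVP raises the barrier, counted from the reactant at its lowest located minimum, by 2.6 kcal/mol.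

With both shifts in hand, what are the barriers themselves, beginning with the level of the geometries?

The barrier in electronic energy above the reactant at its lowest located minimum in the gas phase, always with the saddle point and the minima on both sides as optimised at B3LYP-D3(BJ)/def2-SVP, comes to 56.3 kcal/mol at B3LYP-D3(BJ)/def2-SVP, 52.2 kcal/mol at M06-2X/def2-TZVP and 58.9 kcal/mol at ωB97X-D/def2-SVP.

One question is left: what separates the two minima at the ends of the step? The step carries a reaction energy that comes to 7.9 kcal/mol in electronic energy between the reactant and the product, each at its lowest located minimum at B3LYP-D3(BJ)/def2-SVP in the gas phase. Next comes a reaction energy that comes to 8.0 kcal/mol in electronic energy between the reactant and the product, each at its lowest located minimum at M06-2X/def2-TZVP//B3LYP-D3(BJ)/def2-SVP in the gas phase. The series closes with a reaction energy that comes to 10.5 kcal/mol in electronic energy between the reactant and the product, each at its lowest located minimum at ωB97X-D/def2-SVP//B3LYP-D3(BJ)/def2-SVP in the gas phase.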